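The question is which bonds each of two rival channels of `[H]/N=[CH:4]\[O:1]N` with `N[CH:6]=[O:2]` changes, how far those bonds have come at each transition state, and what can be said of the two barriers.

The two channels share their reactants and one exchange of partners; they differ in what C4 bonds to and in what becomes of C6. In `[H]/N=[CH:4]\[O:1]N`, C4 carries a double bond to nitrogen, one hydrogen and a single bond to O1, and O1 bears an amino group. In `N[CH:6]=O`, C6 carries an amino group, a double bond to oxygen and H6. Both channels break C4-O1 and form O1-C6. In every product, O1 and its amino group stand on C6.

Channel 1 is drawn as `[H]/N=[CH:4]\[O:1]N.N[CH:6]=O>>N=[CH2:4].N[O:1][C:6](N)=O`. Here C6-H6 breaks and C4-H6 forms; counting C4-O1 and O1-C6, two bonds form and two break. The products are two molecules: `[CH2:4]=N`, where C4 carries the former H6, and `N[O:1][C:6](N)=O`, where C6 keeps its double bond to oxygen.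

Channel 2 is drawn as `[H]/N=[CH:4]\[O:1]N.N[CH:6]=[O:2]>>[H]/N=[CH:4]\[O:2][CH:6](N)[O:1]N`, where the oxygen of the carbonyl group on C6 carries the label O2. Here C4-O2 forms and C6-O2 drops to a single bond, while C6 keeps its hydrogen. The product is the one molecule `[H]/N=[CH:4]\[O:2][CH:6](N)[O:1]N`, in which C6 bears O1, O2, an amino group and a hydrogen, and C4 bears O2 in place of O1.

At each saddle point the reacting atoms form a ring of four atoms: C4, O1, C6 and H6 in channel 1, and C4, O1, C6 and O2 in channel 2. The two rings share three atoms, and the fourth member separates the channels. Three questions are open. How far has each changing bond come at each transition state? How high is each barrier? And which differences between the two transition states can be named?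

Bond orders are Wiberg bond orders in the IAO basis, at B3LYP-D3(BJ)/def2-SVP on the data set's geometries. Take channel 1 and its two new bonds: C4-H6 has made 44% of its change in bond order at the transition state of channel 1, and O1-C6 has made 45% of its change in bond order. For the two bonds that break in channel 1, C6-H6 has made 48% of its change in bond order, and C4-O1 has made 68% of its change in bond order. For channel 1 as a whole, on average the four forming and breaking bonds stand at 51% of their change in bond order, and the calculation has a synchronicity of 0.89 at the transition state of channel 1.

Turning to channel 2 and its two new bonds: O1-C6 has made 46% of its change in bond order at the transition state of channel 2, and C4-O2 has made 42% of its change in bond order. The one bond that breaks in channel 2 is C4-O1: C4-O1 has made 66% of its change in bond order. For channel 2 as a whole, on average the three forming and breaking bonds stand at 51% of their change in bond order, with a synchronicity of 0.86 at the transition state of channel 2.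

The energies come next. The energies are the RGD1 data set's own, at B3LYP-D3/TZVP; the set assigned each saddle point to its reaction with a trained classifier and reports no path followed from any of them at a DFT level; bond orders and charges are ours, at B3LYP-D3(BJ)/def2-SVP on the data set's geometries. What follows is electronic energy at B3LYP-D3/TZVP in the gas phase wherever nothing else is named, with each barrier counted from the separate reactants, each as the data set optimised it on its own. The two product sides differ as drawn: two molecules in channel 1, one in channel 2. The reaction energy in electronic energy at B3LYP-D3/TZVP in the gas phase (between the molecules of the two sides, each as the data set optimised it on its own) on channel 2, 3.9 kcal/mol, is higher than that on channel 1, -3.9 kcal/mol. On the barriers themselves, going from channel 1 to channel 2 lowers the barrier in electronic energy at B3LYP-D3/TZVP in the gas phase (above the separate reactants, each as the data set optimised it on its own) by 15.0 kcal/mol, from 67.4 kcal/mol to 52.4 kcal/mol. No winner is named among these channels: the data set holds further channels from this reactant that are not told here.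

Now the two transition states, one question at a time. How even are the bond changes in each? The synchronicity at the transition state of channel 1, 0.89, and that at the transition state of channel 2, 0.86, are about the same. Where does each stand as a whole? The transition state is central in both channels. What of the bonds within channel 1? At the transition state of channel 1, C4-H6, O1-C6 and C6-H6 are about equally far along. The bond to set against these three is C4-O1. At the transition state of channel 1, C4-O1 is further along than C4-H6, and C4-O1 is further along than O1-C6 at the transition state of channel 1. At the transition state of channel 1, C4-O1 is further along than C6-H6. And within channel 2? At the transition state of channel 2, O1-C6 and C4-O2 are about equally far along. Set against these two new bonds, the breaking bond gives one answer for each: at the transition state of channel 2, C4-O1 is further along than O1-C6, and at the transition state of channel 2, C4-O1 is further along than C4-O2.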